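Notes to self: start with what sits where in `C[C:9]1=[CH:4][CH:11]=[C:6](c2ccncc2)[CH2:12][CH2:13]1.Cl[C:8]#[CH:5]>>C[c:9]1[cH:4][cH:11][c:6](-c2ccncc2)[cH:12][cH:13]1.Cl[CH:8]=[CH2:5]`. In the six-membered ring of the left partner, C9 carries the methyl group and C6 carries a pyridine ring. The two ring carbons that give up hydrogen are C12 and C13: C12 is bonded to C6, and C13 is bonded to C9. On the alkyne, C8 carries the chlorine and C5 carries a hydrogen. Reading the labels, H12-C12 breaks and H12-C5 forms, so the hydrogen from the carbon beside the pyridine-bearing C6 ends up on C5. C13-H13 breaks and H13-C8 forms, so the hydrogen from the carbon beside the methyl-bearing C9 ends up on the chlorine-bearing C8. Two bonds form and two break. C5-C8, drawn triple, drops to a double bond, and the six-membered ring ends as a benzene ring.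

As drawn, from left to right, this step is a transfer of two hydrogens from a cyclohexadiene to an alkyne, drawn as one step.

The saddle point and the minima on both sides were optimised at B3LYP-D3(BJ)/def2-SVP in the gas phase, and every other level below is a single point on those geometries. Open questions: how high is the barrier at the geometry's own level, what does each other level give, and how far is each from that starting value?

Unless the sentence names something else, read every energy as electronic energy at B3LYP-D3(BJ)/def2-SVP in the gas phase and every barrier as measured from the complex of the two partners.

At the geometry's own level, the calculation has a 26.4 kcal/mol barrier at B3LYP-D3(BJ)/def2-SVP in the gas phase, in electronic energy, above the complex of the two partners. For the step as a whole there is a -59.3 kcal/mol reaction energy at B3LYP-D3(BJ)/def2-SVP in the gas phase, in electronic energy, between the minima at the two ends of the path.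

Begin with the dispersion term. Switched off, the structures carry a 26.5 kcal/mol barrier at B3LYP/def2-SVP//B3LYP-D3(BJ)/def2-SVP in the gas phase, in electronic energy, above the complex of the two partners. On the reaction side stands a -59.1 kcal/mol reaction energy at B3LYP/def2-SVP//B3LYP-D3(BJ)/def2-SVP in the gas phase, in electronic energy, between the minima at the two ends of the path. At B3LYP-D3(BJ)/def2-SVP, in electronic energy, the D3(BJ) dispersion term moves the barrier, counted from the complex of the two partners, by 0.1 kcal/mol: the two values count as about the same.

Now the basis set changes while the dispersion term stays on. This single point brings a 28.9 kcal/mol barrier at B3LYP-D3(BJ)/def2-TZVP//B3LYP-D3(BJ)/def2-SVP in the gas phase, in electronic energy, above the complex of the two partners. Its counterpart for the whole step is a -58.4 kcal/mol reaction energy at B3LYP-D3(BJ)/def2-TZVP//B3LYP-D3(BJ)/def2-SVP in the gas phase, in electronic energy, between the minima at the two ends of the path. From B3LYP-D3(BJ)/def2-SVP to B3LYP-D3(BJ)/def2-TZVP//B3LYP-D3(BJ)/def2-SVP the barrier, counted from the complex of the two partners, rises by 2.5 kcal/mol; both barriers are in electronic energy in the gas phase.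

Next comes another functional, on two basis sets. The first of the pair yields a 34.3 kcal/mol barrier at M06-2X/6-31G(d)//B3LYP-D3(BJ)/def2-SVP in the gas phase, in electronic energy, above the complex of the two partners, and for the whole step a -57.4 kcal/mol reaction energy at M06-2X/6-31G(d)//B3LYP-D3(BJ)/def2-SVP in the gas phase, in electronic energy, between the minima at the two ends of the path. From B3LYP-D3(BJ)/def2-SVP to M06-2X/6-31G(d)//B3LYP-D3(BJ)/def2-SVP the barrier, counted from the complex of the two partners, rises by 7.9 kcal/mol; both barriers are in electronic energy in the gas phase.

The second of the pair yields a 35.5 kcal/mol barrier at M06-2X/6-311+G(d,p)//B3LYP-D3(BJ)/def2-SVP in the gas phase, in electronic energy, above the complex of the two partners, and for the whole step a -55.9 kcal/mol reaction energy at M06-2X/6-311+G(d,p)//B3LYP-D3(BJ)/def2-SVP in the gas phase, in electronic energy, between the minima at the two ends of the path. From B3LYP-D3(BJ)/def2-SVP to M06-2X/6-311+G(d,p)//B3LYP-D3(BJ)/def2-SVP the barrier, counted from the complex of the two partners, rises by 9.1 kcal/mol; both barriers are in electronic energy in the gas phase.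

One level is left to note. On the same basis set as that last pair member, a third functional provides a 33.7 kcal/mol barrier at ωB97X-D/6-311+G(d,p)//B3LYP-D3(BJ)/def2-SVP in the gas phase, in electronic energy, above the complex of the two partners, and for the whole step a -57.7 kcal/mol reaction energy at ωB97X-D/6-311+G(d,p)//B3LYP-D3(BJ)/def2-SVP in the gas phase, in electronic energy, between the minima at the two ends of the path. From B3LYP-D3(BJ)/def2-SVP to ωB97X-D/6-311+G(d,p)//B3LYP-D3(BJ)/def2-SVP the barrier, counted from the complex of the two partners, rises by 7.3 kcal/mol; both barriers are in electronic energy in the gas phase.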